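The ring of atoms in which the bonds change can be picked out from the labels in the reaction as drawn: `N#CC[N:5]=[N+:8]=[N-:6].COC[CH:3]=[CH2:4]>>COC[C@@H:3]1[N:6]=[N:8][N:5](CC#N)[CH2:4]1`. As drawn, from left to right, this step is a 1,3-dipolar cycloaddition of an azide to an alkene.

Take the azide, `N#CC[N:5]=[N+:8]=[N-:6]`. Its three nitrogens stand in a chain, N5, then N8, then N6. N5 carries the one substituent of the azide, a methylene that holds the cyano group, so one carbon separates N5 from that group. N8, in the middle, has the formal plus charge. N6, at the end of the chain, has the formal minus charge and carries nothing else. Now the alkene, `COC[CH:3]=[CH2:4]`. C4 is a plain methylene end with two hydrogens and no substituent. C3 has one hydrogen and a methoxymethyl group: a methylene, then the ether oxygen, then a methyl group. One carbon therefore separates C3 from the ether oxygen.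

At the saddle point the reacting atoms form a ring of five atoms: N5, N8, N6, C3 and C4. Two bonds form. N5-C4 forms between the nitrogen that has the substituent and the carbon that has none. N6-C3 forms between the bare end of the azide and the carbon that has the side chain. N5-N8 drops to a single bond. C4-C3 drops to a single bond. N8-N6 is drawn as a double bond on both sides of the arrow.

Nothing leaves: every atom of the two reactants ends up in one molecule, `COC[C@@H:3]1[N:6]=[N:8][N:5](CC#N)[CH2:4]1`. As drawn, that product is a five-membered ring, running C3, N6, N8, N5, C4 and back to C3. N5 keeps its methylene and cyano group and now has three bonds to its neighbours, N8, C4 and that methylene. C3 keeps its hydrogen and its methoxymethyl group, and C4 stays a methylene inside the ring. The two substituents thus stand on ring atoms that are separated by C4.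

How far a bond has come means the share that it has made of its change in Wiberg bond order between the path's two ends; energies are electronic, at B3LYP-D3(BJ)/def2-SVP, in the gas phase, counted from the complex of the two partners. 16.6 kcal/mol is the barrier, -26.2 kcal/mol the reaction energy. At the saddle point N5-C4 measures 2.18 Å (bond order 0.32) and N6-C3 measures 2.17 Å (bond order 0.33). At the saddle point the two forming bonds have come 33% of their way on the mean; its class, 434 steps computed alike, has a median of 35%, with eight of ten from 26% to 39%: this step lies inside that span. Halved at the median of their reaction energies, -21.0 kcal/mol, these steps show a median of 34% at the saddle points of the more downhill half and of 37% in the other half: in this class the bonds have come less far at the saddle points of the more downhill steps; this step is of the more downhill half. Three classes, computed alike and ordered by their median reaction energies, each with that median and, behind it, the median of how far the bonds have come at its saddle points: 65 steps of the kind a loss of carbon dioxide from a dioxazolone to an isocyanate (the Lossen type): -46.0 kcal/mol, 45%; this step's own class, 434 steps: -21.0 kcal/mol, 35%; 34 steps of the kind a [2+2] cycloreversion of a beta-lactam to an alkene and an isocyanate: +13.8 kcal/mol, 66%. A next step of this step's class has 9 points to allow for around the class's median: eight of ten or more of its steps keep within that; less far the more downhill that next step is.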